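Start with `C[Si](C)(C)O[C:3](=[CH2:9])[CH2:8][S:5][C:1]#[N:6]`. The central alkene carbon C3 carries the trimethylsiloxy group and is double-bonded to the methylene end C9. Its other neighbour is the methylene carbon C8, which carries sulfur S5. S5 in turn carries the cyano group, with C1 triple-bonded to N6. So the oxygen is attached next to both methylene carbons, on neither of the two bonds that change most plainly.

The whole change as drawn is `C[Si](C)(C)O[C:3](=[CH2:9])[CH2:8][S:5][C:1]#[N:6]>>C[Si](C)(C)O[C:3]([CH2:9][N:6]=[C:1]=[S:5])=[CH2:8]`.

As drawn, from left to right, this step is a [3,3]-sigmatropic rearrangement of an allylic cyanate or thiocyanate to an isocyanate or isothiocyanate.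

Reading the two sides, N6-C9 forms and S5-C8 breaks. C1-S5 rises to a double bond, and so does C8-C3. C3-C9 drops to a single bond, and N6-C1 goes from triple to double. The reacting atoms form a ring of six atoms at the transition state.

The forecaster reasoned that mild heating would be enough for this shift. It argued that donation from the oxygen on C3 should lower the barrier slightly. The forecaster reasoned that the siloxy group would contribute little to the reaction energy, since it would keep its connectivity on both sides. The forecaster judged that a weak carbon-sulfur single bond would give way to a stronger carbon-nitrogen single bond. It expected the isothiocyanate to be the more stable isomer and the reaction to run clearly downhill.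

How high is the climb? Energies are given in electronic energy at ωB97M-V/def2-TZVP//B3LYP-D3(BJ)/def2-SVP in the gas phase, unless something else is named, and a barrier is counted from the reactant at its lowest located minimum. The calculation gives the step a barrier of 29.6 kcal/mol in electronic energy above the reactant at its lowest located minimum at ωB97M-V/def2-TZVP//B3LYP-D3(BJ)/def2-SVP in the gas phase. The blind forecast of 24.0 kcal/mol for the barrier in electronic energy above the reactant at its lowest located minimum at ωB97M-V/def2-TZVP//B3LYP-D3(BJ)/def2-SVP in the gas phase lies 5.6 kcal/mol under the calculated value.

Now other methods on the same geometries. Keeping the structures of the saddle point and of the minima on both sides as B3LYP-D3(BJ)/def2-SVP gave them, the barrier in electronic energy above the reactant at its lowest located minimum in the gas phase is 20.6 kcal/mol at B3LYP-D3(BJ)/def2-SVP, 21.3 kcal/mol at B3LYP/6-31G(d), 19.5 kcal/mol at B3LYP-D3(BJ)/6-31G(d), 21.3 kcal/mol at B3LYP-D3(BJ)/def2-TZVP and 29.6 kcal/mol at ωB97M-V/def2-TZVP. Starting from the method that made the geometries, going from B3LYP-D3(BJ)/def2-SVP to B3LYP/6-31G(d)//B3LYP-D3(BJ)/def2-SVP, in electronic energy in the gas phase, moves the barrier, counted from the reactant at its lowest located minimum, by 0.7 kcal/mol, which counts as about the same. The larger basis is the next check, and going from B3LYP-D3(BJ)/def2-SVP to B3LYP-D3(BJ)/def2-TZVP//B3LYP-D3(BJ)/def2-SVP, in electronic energy in the gas phase, moves the barrier, counted from the reactant at its lowest located minimum, by 0.7 kcal/mol, which counts as about the same.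

Solvent comes last. Going from the gas phase to a conductor-like polarizable continuum model of acetonitrile at B3LYP-D3(BJ)/def2-SVP, in electronic energy, moves the barrier, counted from the reactant at its lowest located minimum, by 0.6 kcal/mol, which counts as about the same. For the second model of that solvent, going from the gas phase to the SMD (solvation model based on density) continuum model of acetonitrile at B3LYP-D3(BJ)/def2-SVP, in electronic energy, moves the barrier, counted from the reactant at its lowest located minimum, by 0.3 kcal/mol, which counts as about the same. Then the other solvent: going from the gas phase to a conductor-like polarizable continuum model of toluene at B3LYP-D3(BJ)/def2-SVP, in electronic energy, moves the barrier, counted from the reactant at its lowest located minimum, by 0.3 kcal/mol, which counts as about the same. Its second model completes the set, and going from the gas phase to the SMD (solvation model based on density) continuum model of toluene at B3LYP-D3(BJ)/def2-SVP, in electronic energy, moves the barrier, counted from the reactant at its lowest located minimum, by 0.6 kcal/mol, which counts as about the same.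

The step ends with a reaction energy in electronic energy between the minima at the two ends of the path at ωB97M-V/def2-TZVP//B3LYP-D3(BJ)/def2-SVP in the gas phase that comes to -5.2 kcal/mol. The calculation also holds a reaction energy in electronic energy between the minima at the two ends of the path at B3LYP-D3(BJ)/def2-SVP in the gas phase that comes to -13.7 kcal/mol. The same step carries a reaction energy in electronic energy between the separate, relaxed molecules of the two sides at ωB97M-V/def2-TZVP//B3LYP-D3(BJ)/def2-SVP in the gas phase that comes to -5.0 kcal/mol. The blind forecast of -10.0 kcal/mol for the reaction energy in electronic energy between the separate, relaxed molecules of the two sides at ωB97M-V/def2-TZVP//B3LYP-D3(BJ)/def2-SVP in the gas phase lies 5.0 kcal/mol under the calculated value.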